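In the alcohol `[OH:7][CH2:5]C(F)F`, a difluoromethyl group sits on C5, the carbon that also holds H5 and the oxygen O7, and O7 in turn holds H7. In the partner `[O:8]=[C:6](C1CCCC1)C(F)(F)F`, the carbonyl carbon C6 carries a trifluoromethyl group and a cyclopentyl ring, and it is double-bonded to O8. The step as drawn reads `FC(F)[CH2:5][OH:7].FC(F)(F)[C:6](C1CCCC1)=[O:8]>>FC(F)[CH:5]=[O:7].FC(F)(F)[C@@H:6](C1CCCC1)[OH:8]`. The step drawn here, read from left to right, is an uncatalysed transfer of two hydrogens from an alcohol to a carbonyl group. Read from the drawing, H5-C5 breaks and H5-C6 forms, while O7-H7 breaks and H7-O8 forms. C5-O7 rises to a double bond and C6-O8 drops to a single bond. The products are the aldehyde `[O:7]=[CH:5]C(F)F` and the alcohol `[OH:8][C@H:6](C1CCCC1)C(F)(F)F`, in which C6 bears the former H5 and O8 bears the former H7.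

From these structures the forecaster reasoned that the difluoromethyl group would make C5 a reluctant source of hydride. It reasoned that the fluorines would destabilise the emerging aldehyde. It argued that the trifluoromethyl group on C6 would make the carbonyl strongly electrophilic. The forecaster judged that this strong acceptor would only partly make up for the weak donor. The forecaster reasoned that O7-H7 and H7-O8 would describe one hydrogen sliding between two oxygens, so the two bonds should change together. The hydride was thought to move in a second phase, and the path should then show two distinguishable stages. The transition state should lie roughly midway because the acceptor was expected to be strongly activated and the overall transfer to run downhill.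

For what follows, the level is B3LYP-D3(BJ)/def2-SVP in the gas phase, the energies are given in electronic energy and a barrier is counted from the complex of the two partners, unless something else is named. Bond orders are Wiberg bond orders in the IAO basis and charges are IAO charges. The atoms to look at are H5 and H7. 2% into the stretch of the path in which the bonds change, the electronic energy at B3LYP-D3(BJ)/def2-SVP in the gas phase stands at 7.9 kcal/mol above the complex of the two partners; H5-C6 is 1.95 Å long (bond order 0.04), H7-O8 is 1.74 Å long (0.08), H5-C5 is 1.10 Å long (0.89), O7-H7 is 0.97 Å long (0.78).

Where does the transition state lie? The transition state lies at 54% of the stretch of the path in which the bonds change. On the position of that saddle point, the blind forecast that the transition state would be central holds: the four forming and breaking bonds have made 51% of their change in bond order at the transition state, on average: by that measure (under 40% early, over 60% late) it is central; where it lies on the way, in per cent of the stretch, is another measure.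

Back to H5 and H7 and their four bonds. 50% into the stretch of the path in which the bonds change, the electronic energy at B3LYP-D3(BJ)/def2-SVP in the gas phase stands at 26.0 kcal/mol above the complex of the two partners; H5-C6 is 1.44 Å long (bond order 0.32), H7-O8 is 1.29 Å long (0.32), H5-C5 is 1.25 Å long (0.60), O7-H7 is 1.10 Å long (0.55). The path goes on beyond the point at 50% of that stretch: the energy there is still 22.2 kcal/mol above the minimum at the product end of the path. The calculation gives a 3.8 kcal/mol reaction energy at B3LYP-D3(BJ)/def2-SVP in the gas phase, in electronic energy, between the minima at the two ends of the path. At this level and between these minima the transfer runs uphill, so the forecast that it would run downhill does not hold.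

Do the bonds change together or one after the other? Along the path O7-H7 and H5-C5 change together, and along the path H7-O8 and H5-C6 change together. On O7-H7 and H7-O8, the blind forecast that the two bonds would change together along the path is left without a verdict here. The forecast that the path would run in two stages does not hold: the path has a single stage.

The climb itself comes out as a 34.8 kcal/mol barrier at ωB97M-V/def2-TZVP//B3LYP-D3(BJ)/def2-SVP in the gas phase, in electronic energy, above the complex of the two partners, and as a 28.1 kcal/mol barrier at B3LYP-D3(BJ)/def2-SVP in the gas phase, in electronic energy, above the complex of the two partners. The blind forecast of 32.0 kcal/mol for the barrier in electronic energy above the complex of the two partners at B3LYP-D3(BJ)/def2-SVP in the gas phase proved 3.9 kcal/mol too high.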